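`c1cc[c:9]([O:4][C:7](c2ccoc2)=[S:1])cc1`

Bonds to make and break: C9-S1 and C9-O4, in `c1cc[c:9]([O:4][C:7](c2ccoc2)=[S:1])cc1>>c1cc[c:9]([S:1][C:7](c2ccoc2)=[O:4])cc1`.

The step drawn here, read from left to right, is a 1,3 shift of an aryl group from oxygen to sulfur in O-aryl thiono compounds.

Note to self, the product side first: C9-S1 is the new bond there, and C9-O4 is gone. C9 is a carbon of the phenyl ring with no hydrogen on it, and its two other neighbours are ring carbons. On the reactant side stands a thiono ester. C7 has a double bond to S1, a single bond to O4 and a single bond to the furan ring. O4 bridges C7 and C9, while S1 is a terminal atom with C7 as its one neighbour. On the product side stands a thiol ester. S1 is the bridge between C7 and C9, and O4 is the terminal atom on C7. O4-C7 rises to a double bond, and C7-S1 drops to a single bond. The furan ring has five atoms, four carbons and one oxygen, and it is attached through a ring carbon one atom removed from that oxygen. Neither side carries a formal charge. The two sides are isomers: same atoms, different connections.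

The two levels differ in how the energy is computed, not in the structures: the geometries are those of B3LYP-D3(BJ)/def2-SVP; by reaction energy is meant the difference between the reactant and the product, each at its lowest located minimum; the energies are electronic, in the gas phase.

This step's reaction energy reads -8.8 kcal/mol at M06-2X/def2-TZVP and -10.2 kcal/mol at ωB97M-V/def2-TZVP: the reaction energy shifts by -1.4 kcal/mol.

Among the 253 steps counted for this class, the median shift is -1.2 kcal/mol, with eight of ten between -1.5 kcal/mol and -1.1 kcal/mol; among those counted, this step lies inside that span.

As to a further step of the class, the class's rule gives that step's reaction energy at ωB97M-V/def2-TZVP as the one at M06-2X/def2-TZVP less 1.2 kcal/mol; 0.3 kcal/mol is the margin, as far as that span reaches from the median; that margin is on the change of level alone.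

This step by the rule: -8.8 kcal/mol less 1.2 kcal/mol comes to -10.0 kcal/mol; the calculation at ωB97M-V/def2-TZVP has -10.2 kcal/mol; the two values lie 0.2 kcal/mol apart, inside the margin; taken over unchanged, the value at M06-2X/def2-TZVP would lie 1.4 kcal/mol from the one at ωB97M-V/def2-TZVP.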